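Problem. Consider the fragmentation `C=[CH:6][C:5](=O)[N:4](O)[CH:8]=O>>C=[CH:6][CH:8]=O.O=[C:5]=[N:4]O`, in which one molecule gives two. How high is the barrier, and what are the lengths of C8-C6, C5-C6 and N4-C8 at the transition state? On the convention: energies are given in electronic energy at B3LYP-D3/TZVP in the gas phase, unless something else is named, and a barrier is counted from the reactant as the data set optimised it on its own. The energies are the RGD1 data set's own, at B3LYP-D3/TZVP; the set assigned the saddle point to this reaction with a trained classifier and reports no path followed from it at a DFT level; bond orders and charges are ours, at B3LYP-D3(BJ)/def2-SVP on the data set's geometries.

Solution. What has to be known before any number is asked for? The bonds. In the reactant `C=[CH:6][C:5](=O)[N:4](O)[CH:8]=O`, N4 carries a hydroxyl group and two carbonyl carbons: C5, which bears the vinyl carbon C6, and the formyl carbon C8. In the products, `C=[CH:6][CH:8]=O` holds C6 bonded to C8, and `O=[C:5]=[N:4]O` holds N4 and C5 with the hydroxyl group still on nitrogen. So the C8-C6 bond forms, the C5-C6 bond breaks and the N4-C8 bond breaks, while N4-C5 rises to a double bond.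

What kind of transition state does that ask for? The four atoms N4, C5, C6 and C8 are all that change partners, and they close a ring of four atoms at the saddle point. The formyl carbon and the vinyl carbon exchange their attachments across that ring.

How do the three distances stand there? The calculation gives lengths of 1.68 Å for C8-C6 and 1.94 Å for C5-C6 and 1.56 Å for N4-C8 at the transition state.

Do the distances alone tell how far each bond has changed? For that a scale is needed: bond orders are Wiberg bond orders in the IAO basis and charges are IAO charges, at B3LYP-D3(BJ)/def2-SVP on the data set's geometries. On the new bond and the bond from nitrogen to the formyl carbon, C8-C6 stands at 68% of its change in bond order at the transition state, and N4-C8 stands at 36% of its change in bond order. For the bond that releases the vinyl carbon, C5-C6 stands at 62% of its change in bond order. How do the two breaking bonds compare? In the calculation, the bond order of C5-C6 at the transition state, 0.39, is smaller than that of N4-C8, 0.73. What has become of the bond that stays in the ring? The calculation finds an N4-C5 bond order of 1.40 at the transition state.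

Where does the saddle point stand between the two sides? Over the whole set, the three forming and breaking bonds have made 55% of their change in bond order on average, and the transition state is central.

How high, then, is the climb? The calculation gives a barrier of 75.9 kcal/mol in electronic energy at B3LYP-D3/TZVP in the gas phase (above the reactant as the data set optimised it on its own). What is the balance between the two sides? It comes out as a reaction energy of 32.9 kcal/mol in electronic energy at B3LYP-D3/TZVP in the gas phase (between the molecules of the two sides, each as the data set optimised it on its own). And the way back? For the recombination of the two products the calculation gives a 43.0 kcal/mol reverse barrier in electronic energy at B3LYP-D3/TZVP in the gas phase (above the separate products, each as the data set optimised it on its own).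

Answer: a barrier of 75.9 kcal/mol in electronic energy at B3LYP-D3/TZVP in the gas phase (above the reactant as the data set optimised it on its own); C8-C6 at 1.68 Å and C5-C6 at 1.94 Å and N4-C8 at 1.56 Å at the transition state.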